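On the reacting atoms of `COC[N:9]=[N+:7]=[N-:6].Fc1cccc([C:2]#[CH:3])c1>>COC[n:9]1[n:7][n:6][cH:3][c:2]1-c1cccc(F)c1`, the azide carries a methoxymethyl group on N9, and the alkyne carries a fluorophenyl group on C2 and a hydrogen on C3, with the fluorine meta to the ring carbon that bears C2. As drawn, from left to right, this step is a 1,3-dipolar cycloaddition of an azide to an alkyne. The azide `COC[N:9]=[N+:7]=[N-:6]` is a chain of three nitrogens, drawn with double bonds N9-N7 and N7-N6, a formal positive charge on N7 and a formal negative charge on N6. The methylene carbon on N9 also bears the oxygen of the methoxy group, and N6 bears no substituent. The alkyne `[CH:3]#[C:2]c1cccc(F)c1` is terminal, with C3 as its end and the triple bond C2-C3 joined to the aryl ring through C2. Two bonds form: N9-C2 and N6-C3. The azide end with the substituent bonds to the alkyne carbon with the aryl ring, and the azide end without a substituent bonds to the alkyne carbon with the hydrogen. At the saddle point the reacting atoms form a ring of five atoms. The product `COC[n:9]1[n:7][n:6][cH:3][c:2]1-c1cccc(F)c1` is drawn with a five-membered ring of three nitrogens and two carbons, and N9-N7, N7-N6 and C2-C3 are bonds of that ring. Its methoxymethyl group and its aryl ring stand on neighbouring ring atoms. Every barrier is taken from the separated molecules; every barrier here is an electronic energy at B3LYP-D3(BJ)/def2-SVP; a solvent model enters by single points alone, on the geometries optimised in the gas phase. This step has a barrier of 11.9 kcal/mol in the gas phase and one of 14.0 kcal/mol in a conductor-like polarizable continuum model of acetonitrile: the change of medium shifts the barrier by +2.1 kcal/mol. In the class as counted, 486 steps, the barrier shifts by a median of +2.0 kcal/mol, in eight of ten steps by +1.0 kcal/mol to +3.1 kcal/mol; this step belongs to those counted and lies within that span. If a further step of this class is in question, the class's rule gives that step's barrier in the conductor-like model of acetonitrile as the one in the gas phase plus 2.0 kcal/mol, plus or minus 1.1 kcal/mol, the span's greatest distance from the median; the margin speaks of the shift alone and leaves open whether the continuum model is right; at 1.1 kcal/mol the margin is over half of the median's 2.0 kcal/mol: the rule says which way the barrier shifts rather than how far. Carried out on this step, the rule gives 11.9 kcal/mol plus 2.0 kcal/mol, that is 13.9 kcal/mol; in the conductor-like model of acetonitrile the calculation finds 14.0 kcal/mol, so that 0.1 kcal/mol lies between the two, inside the margin; without the 2.0 kcal/mol of the rule the gap is 2.1 kcal/mol.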